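`C=C[C:1]([CH:3]=[CH2:7])=[O:4].C[C:2]1=[CH:9]C1`

Two bonds have to be made: C7-C9 forms and O4-C2 forms. They join `C=C[C:1](=[O:4])[CH:3]=[CH2:7]` to `C[C:2]1=[CH:9]C1`, and the product is `C=CC1=CC[C@@H]2C[C@]2(C)O1`.

What else has to change in the drawn structures? C7-C3 drops to a single bond. C3-C1 rises to a double bond. C1-O4 drops to a single bond, and C9-C2 drops to a single bond. The second vinyl group on C1 and the methyl group on C2 are carried through unchanged, and the three-membered ring of the small partner is still there in the product.

What does the saddle point look like? The reacting atoms C7, C3, C1, O4, C2 and C9 form a ring of six atoms there, and the arrangement is exo.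

At which level were the geometries found, and how are the energies counted? The convention is this: what follows is electronic energy at B3LYP-D3(BJ)/def2-SVP in the gas phase wherever nothing else is named, with each barrier counted from the separated molecules.

How high is the barrier at the level of the geometries themselves? The calculation gives a 7.5 kcal/mol barrier in electronic energy above the separated molecules at B3LYP-D3(BJ)/def2-SVP in the gas phase. For the whole step it gives a reaction energy of -57.2 kcal/mol in electronic energy between the separate, relaxed molecules of the two sides at B3LYP-D3(BJ)/def2-SVP in the gas phase.

What does the same functional give in its other form, as a single point? The calculation gives a 14.9 kcal/mol barrier in electronic energy above the separated molecules at B3LYP/6-31G(d)//B3LYP-D3(BJ)/def2-SVP in the gas phase. By the calculation, going from B3LYP-D3(BJ)/def2-SVP to B3LYP/6-31G(d)//B3LYP-D3(BJ)/def2-SVP, in electronic energy in the gas phase, raises the barrier, counted from the separated molecules, by 7.4 kcal/mol. The step as a whole comes out with a reaction energy of -49.2 kcal/mol in electronic energy between the separate, relaxed molecules of the two sides at B3LYP/6-31G(d)//B3LYP-D3(BJ)/def2-SVP in the gas phase.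

What does the other functional give? Here the calculation gives a 12.0 kcal/mol barrier in electronic energy above the separated molecules at M06-2X/def2-SVP//B3LYP-D3(BJ)/def2-SVP in the gas phase. For the step as a whole it gives a reaction energy of -61.1 kcal/mol in electronic energy between the separate, relaxed molecules of the two sides at M06-2X/def2-SVP//B3LYP-D3(BJ)/def2-SVP in the gas phase. Against the level of the geometries, going from B3LYP-D3(BJ)/def2-SVP to M06-2X/def2-SVP//B3LYP-D3(BJ)/def2-SVP, in electronic energy in the gas phase, raises the barrier, counted from the separated molecules, by 4.5 kcal/mol.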